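`COC(OC)[C:6]([CH:7]=[CH2:3])=[N+:8]=[N-:2]`

A carbon bearing two methoxy groups and one hydrogen sits on C6, the diazo carbon, and a vinyl group made up of C7 and C3 sits on the same atom, in the reaction `COC(OC)[C:6]([CH:7]=[CH2:3])=[N+:8]=[N-:2]>>COC(OC)[C:6]1=[CH:7][CH2:3][N:2]=[N:8]1`. The step drawn here, read from left to right, is a 1,5-electrocyclisation of a vinyldiazo compound to a 3H-pyrazole. The reactant is an open chain: C3 is a terminal methylene carbon with two hydrogens, double-bonded to C7, which has one hydrogen and is bonded to C6. C6 in turn carries the diazo unit of N8 and N2. N8 bears a formal positive charge and N2 a formal negative charge. C3 and N2 stand at the two ends of this chain and share no bond in the reactant. In the product, C3-N2 forms as the one new bond and closes a five-membered ring of C6, C7, C3, N2 and N8. C3-C7 and C6-N8 drop to single bonds, and C7-C6 rises to a double bond. C3 is now a methylene carbon between C7 and N2, and neither nitrogen bears a formal charge. Every barrier is taken from the reactant at its lowest located minimum; the barriers told here are electronic energies, all at B3LYP-D3(BJ)/def2-SVP; no structure was relaxed in a solvent model: each such model acts on the gas-phase geometries as they are. The barrier of this step is 24.3 kcal/mol in a conductor-like polarizable continuum model of acetonitrile, 23.8 kcal/mol in the SMD (solvation model based on density) continuum model of acetonitrile: a change of -0.5 kcal/mol. Among the steps counted for the class, 99 in all, this change of model moves the barrier by -0.6 kcal/mol in the median; -0.7 kcal/mol to -0.3 kcal/mol covers eight of ten steps; this step belongs to those counted and lies within that span. Should a further step of the class come up, the estimate of the barrier in the SMD model of acetonitrile is the value in the conductor-like model of acetonitrile less 0.6 kcal/mol; the margin that goes with the estimate is 0.3 kcal/mol, the span's greatest distance from the median; the margin is as wide as the shift scatters in the class and says nothing of a model's accuracy. Carried out on this step, the rule gives 24.3 kcal/mol less 0.6 kcal/mol, that is 23.7 kcal/mol, beside 23.8 kcal/mol computed in the SMD model of acetonitrile, and that leaves 0.1 kcal/mol, inside the margin; with nothing taken off the gap would be 0.5 kcal/mol.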